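`C[C:1](=[O:5])[O:4][C@@H:8](C(=O)C(F)(F)F)[CH3:6]`

A ring of six reacting atoms at the saddle point, O5, C1, O4, C8, C6 and H6, holds the bond changes of the step `C[C:1](=[O:5])[O:4][C@@H:8](C(=O)C(F)(F)F)[CH3:6]>>C[C:1]([OH:5])=[O:4].O=C(C(F)(F)F)[CH:8]=[CH2:6]`. As drawn, from left to right, this step is an ester pyrolysis (syn elimination of an acid from a carboxylic or carbonic ester). In the reactant `C[C:1](=[O:5])[O:4][C@H:8]([CH3:6])C(=O)C(F)(F)F`, O4 links the acyl carbon C1 to C8, C8 also carries a carbonyl group bearing the trifluoromethyl group, and C6 is the methyl carbon on C8. Reading across to `C[C:1](=[O:4])[OH:5]` and `[CH2:6]=[CH:8]C(=O)C(F)(F)F`, H6 passes from C6 to the carbonyl oxygen O5: the H6-O5 bond forms, while H6-C6 and C8-O4 break. C6-C8 rises to a double bond, O4-C1 gains double-bond character, and C1-O5 drops to a single bond. The saddle point is s-cis: the non-reacting carbonyl group on C8 has its oxygen on the same side of its bond to C8 as the forming double bond C6-C8.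

The saddle point and the minima on both sides were optimised at B3LYP-D3(BJ)/def2-SVP. How high is the barrier of this step, what is its reaction energy, and how far do these numbers differ when other levels are applied as single points to those structures? Barriers are counted from the reactant at its lowest located minimum; unless something else is named they are given in electronic energy, in the gas phase, at B3LYP-D3(BJ)/def2-SVP. Passage through the ring of six atoms costs a barrier of 47.1 kcal/mol in electronic energy above the reactant at its lowest located minimum at B3LYP-D3(BJ)/def2-SVP in the gas phase. The step as a whole comes to a reaction energy of 18.4 kcal/mol in electronic energy between the separate, relaxed molecules of the two sides at B3LYP-D3(BJ)/def2-SVP in the gas phase.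

The single points begin with B3LYP/def2-SVP, whose basis set is that of the geometry's level. Here the step has a barrier of 47.5 kcal/mol in electronic energy above the reactant at its lowest located minimum at B3LYP/def2-SVP//B3LYP-D3(BJ)/def2-SVP in the gas phase. The step as a whole comes to a reaction energy of 12.8 kcal/mol in electronic energy between the separate, relaxed molecules of the two sides at B3LYP/def2-SVP//B3LYP-D3(BJ)/def2-SVP in the gas phase. Going from B3LYP-D3(BJ)/def2-SVP to B3LYP/def2-SVP//B3LYP-D3(BJ)/def2-SVP, in electronic energy in the gas phase, moves the barrier, counted from the reactant at its lowest located minimum, by 0.4 kcal/mol, which counts as about the same.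

A change of basis set leads to B3LYP-D3(BJ)/6-31G(d). Here the step has a barrier of 49.3 kcal/mol in electronic energy above the reactant at its lowest located minimum at B3LYP-D3(BJ)/6-31G(d)//B3LYP-D3(BJ)/def2-SVP in the gas phase. Its overall balance is a reaction energy of 21.2 kcal/mol in electronic energy between the separate, relaxed molecules of the two sides at B3LYP-D3(BJ)/6-31G(d)//B3LYP-D3(BJ)/def2-SVP in the gas phase. Going from B3LYP-D3(BJ)/def2-SVP to B3LYP-D3(BJ)/6-31G(d)//B3LYP-D3(BJ)/def2-SVP, in electronic energy in the gas phase, raises the barrier, counted from the reactant at its lowest located minimum, by 2.2 kcal/mol.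

Two other functionals come next, on a basis set that they share: M06-2X/6-311+G(d,p) and ωB97X-D/6-311+G(d,p). The first of these gives the step a barrier of 54.6 kcal/mol in electronic energy above the reactant at its lowest located minimum at M06-2X/6-311+G(d,p)//B3LYP-D3(BJ)/def2-SVP in the gas phase. Its overall balance is a reaction energy of 16.1 kcal/mol in electronic energy between the separate, relaxed molecules of the two sides at M06-2X/6-311+G(d,p)//B3LYP-D3(BJ)/def2-SVP in the gas phase. Going from B3LYP-D3(BJ)/def2-SVP to M06-2X/6-311+G(d,p)//B3LYP-D3(BJ)/def2-SVP, in electronic energy in the gas phase, raises the barrier, counted from the reactant at its lowest located minimum, by 7.5 kcal/mol. The second gives the step a barrier of 51.3 kcal/mol in electronic energy above the reactant at its lowest located minimum at ωB97X-D/6-311+G(d,p)//B3LYP-D3(BJ)/def2-SVP in the gas phase. Its overall balance is a reaction energy of 13.6 kcal/mol in electronic energy between the separate, relaxed molecules of the two sides at ωB97X-D/6-311+G(d,p)//B3LYP-D3(BJ)/def2-SVP in the gas phase. Going from B3LYP-D3(BJ)/def2-SVP to ωB97X-D/6-311+G(d,p)//B3LYP-D3(BJ)/def2-SVP, in electronic energy in the gas phase, raises the barrier, counted from the reactant at its lowest located minimum, by 4.2 kcal/mol.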